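The carboxylic acid `C[C:1](=O)[OH:9]` carries a methyl group on C1, and C1 also holds a carbonyl oxygen and the hydroxyl oxygen O9. In the oxime `C/[CH:6]=[N:5]/O`, C6 bears a methyl group and a hydrogen and is double-bonded to N5, and N5 bears a hydroxyl group of its own. The product is drawn as `C[C:1](=O)[C@@H:6](C)[N:5](O)[OH:9]`. There C1 keeps its methyl group and its carbonyl oxygen and is joined to C6. C6 keeps its methyl group and its hydrogen and has a single bond to N5. N5 now holds two hydroxyl groups, the old one and the one with O9.

Read side by side, the drawings name the changes. Two bonds form, C1-C6 and O9-N5. One bond breaks, C1-O9. C6-N5 drops to a single bond. So O9 passes from C1 to N5, and C1 takes up a bond to C6. The methyl groups, the carbonyl oxygen and the hydroxyl group on N5 stay where they are drawn. At the transition state the reacting atoms form a ring of four atoms, running C1, C6, N5, O9 and back to C1.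

The drawings leave the rest open, and from here on the calculation speaks. The level is B3LYP-D3(BJ)/def2-SVP in the gas phase and the energies are given in electronic energy, unless something else is named; a barrier is counted from the complex of the two partners. By bond order is meant the Wiberg bond order in the IAO basis. The path runs in one stage.

Where on the path does the transition state lie? The transition state comes at 53% of the stretch of the path in which the bonds change, and judged by how far the bond changes have come, the transition state is central. The three bonds to look at there are C1-C6, O9-N5 and C1-O9. At 53% of the stretch of the path in which the bonds change the electronic energy at B3LYP-D3(BJ)/def2-SVP in the gas phase is 80.9 kcal/mol above the complex of the two partners, with C1-C6 at 1.66 Å (bond order 0.73), O9-N5 at 2.02 Å (0.36), C1-O9 at 1.71 Å (0.53).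

How high is the barrier at this saddle point? The summit of the path carries a barrier of 80.9 kcal/mol in electronic energy above the complex of the two partners at B3LYP-D3(BJ)/def2-SVP in the gas phase, beside a barrier of 85.8 kcal/mol in electronic energy above the complex of the two partners at ωB97M-V/def2-TZVP//B3LYP-D3(BJ)/def2-SVP in the gas phase.

Of the two bonds that form, which has come further at the transition state? At the transition state, O9-N5 is less advanced than C1-C6. And how does C1-C6 stand against C1-O9, the bond that breaks? At the transition state, C1-C6 is further along than C1-O9.

Do the three bonds change together or one after the other? Along the path C1-C6 changes before O9-N5, and along the path C1-O9 lags behind C1-C6. C1-C6 is half changed at 34% of the stretch of the path in which the bonds change, C1-O9 is half changed at 53% of that stretch, and O9-N5 is half changed at 60% of that stretch.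

The next atoms to look at are O9 and N5, with C1 and C6 beside them. At 99% of the stretch of the path in which the bonds change the electronic energy at B3LYP-D3(BJ)/def2-SVP in the gas phase is 48.6 kcal/mol above the complex of the two partners, with C1-C6 at 1.53 Å (bond order 0.92), O9-N5 at 1.51 Å (0.90), C1-O9 at 2.15 Å (0.09). The point at 99% of that stretch is not the path's end: its energy stands 13.8 kcal/mol above the minimum at the product end of the path. The calculation finds a reaction energy in electronic energy between the minima at the two ends of the path at B3LYP-D3(BJ)/def2-SVP in the gas phase that comes to 34.8 kcal/mol.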